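`Cc1ccc([C@@:1]2(C)[CH2:9][CH:3]=[N:2]2)cc1>>Cc1ccc(/[C:1](C)=[N:2]\[CH:3]=[CH2:9])cc1`

`C[C@@:1]1(C#N)[CH2:9][CH:3]=[N:2]1>>C/[C:1](C#N)=[N:2]/[CH:3]=[CH2:9]`

The two reactions shown share their class: either one, taken from left to right as drawn, is a four-electron ring opening of a 1-azetine.

In both reactions the same four atoms carry the change, the chain C1, N2, C3, C9 runs through them on both sides, and C1 bears a methyl group throughout. On the left-hand side of the 4-methylphenyl member and of the cyano member, these four atoms close a four-membered ring: C9 is a methylene carbon bonded to C1 and to C3, C3 is doubly bonded to N2, and N2 is singly bonded to C1. On the right-hand side of each stands an open chain. C9-C1 is lost, and the right-hand side has no connection between atoms that are unbonded on the left-hand side. N2-C1 rises to a double bond, C9-C3 rises to a double bond, and C3-N2 drops to a single bond. The one group changed from one member to the other is the group on C1: a 4-methylphenyl group in the 4-methylphenyl member, a cyano group in the cyano member. On each side that group stands directly on C1, an atom whose bonds change: on the left-hand side a ring carbon bonded to C9 and N2, on the right-hand side the carbon of the N2-C1 double bond.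

One definition serves both members: right-hand side less left-hand side, taken between the reactant and the product, each at its lowest located minimum; the four numbers rest on the structures optimised at B3LYP-D3(BJ)/def2-SVP; a difference of 1.0 kcal/mol or less is too close to call; above that, the lower reaction energy is the more negative or less positive one; neither the kind of energy nor the medium changes: each number is an electronic reaction energy in the gas phase. At B3LYP/def2-SVP, -10.9 kcal/mol is computed as the reaction energy of the 4-methylphenyl member, -13.0 kcal/mol as that of the cyano member: the cyano member is lower in reaction energy by 2.1 kcal/mol. The 4-methylphenyl member's reaction energy at B3LYP-D3(BJ)/def2-SVP amounts to -10.2 kcal/mol, the cyano member's to -12.2 kcal/mol, so that the cyano member lies 2.0 kcal/mol lower. Subtracting the 4-methylphenyl member's reaction energy from the cyano member's gives the energy of a formal exchange: the cyano member's reaction forwards, the 4-methylphenyl member's backwards. On going from B3LYP/def2-SVP to B3LYP-D3(BJ)/def2-SVP the reaction energy of the 4-methylphenyl member shifts by +0.7 kcal/mol, the one of the cyano member by +0.8 kcal/mol; the difference reads -2.1 kcal/mol at B3LYP/def2-SVP and -2.0 kcal/mol at B3LYP-D3(BJ)/def2-SVP and so changes by 0.1 kcal/mol. From 336 reactions of this class 399 pairs were formed and counted: signs aside, the median is 1.0 kcal/mol for a reaction energy's shift and 0.3 kcal/mol for a difference's change, and 0.7 kcal/mol bounds the change in eight pairs out of ten; ranking is possible at B3LYP/def2-SVP for 312 pairs: at B3LYP-D3(BJ)/def2-SVP the ranking comes out the same in 297, opposite in 1, too close to call in 14; that count includes this pair. Looking ahead to the next pair of this class, estimate the difference at B3LYP-D3(BJ)/def2-SVP by the one at B3LYP/def2-SVP; eight times out of ten the two lie within 0.7 kcal/mol; in 297 of the 312 ranked pairs the lower member stays the same; single reaction energies are shifted at least twice as much, 1.0 kcal/mol against 0.3 kcal/mol in the median; agreement between the two settings is counted; the accuracy of either level is a separate matter. In this pair the difference changes by 0.1 kcal/mol, within the rule's 0.7 kcal/mol; at B3LYP/def2-SVP as at B3LYP-D3(BJ)/def2-SVP, the lower reaction energy belongs to the cyano member.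

How often such an estimate holds was counted on some computed cases of the class; for further cases it may hold less often.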